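Let us put the step on the board: `C(=C\c1ccccc1)/C[N:9](CC1=CCCc2c1cccc2)C.C[CH2:4][Br:5]>>C[N@+:9](C/C=C/c1ccccc1)(CC1=CCCc2ccccc21)[CH2:4]C.[Br-:5]`. On the left, N9 carries three carbon groups: a methyl group, a methylene joined to the alkene that bears the phenyl ring, and a methylene joined to a ring alkene fused to a benzene ring. N9 has no hydrogen and no formal charge. Next door, in the bromoethane, C4 carries two hydrogens, a methyl group and Br5. On the right, N9 bears four carbon groups and a positive formal charge, and Br5 stands alone as bromide. We read off two changes: N9-C4 forms and C4-Br5 breaks.

In kind, the step is a displacement of halide from an alkyl halide by a tertiary amine.

How high is the barrier of this step? Is that one number, or does it depend on the kind of energy we quote and on the zero we count from?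

Let us fix our terms: energies are gas-phase electronic energy, measured from the isolated molecules, unless said otherwise. The coordinates and energies were obtained with a neural network potential named OrbMol v2. For this step we have a 20.9 kcal/mol barrier, in electronic energy, above the separated molecules. One initial conformer underlies the barrier.

Now we leave the bare electronic energy and turn to free energy, with its low modes. The treatment after Grimme places the entropy of each vibration between that of a harmonic oscillator and that of a free rotor, closer to the rotor the softer the vibration, while zero-point energy and enthalpy stay harmonic. In this kind of energy the calculation places the saddle point at a 35.5 kcal/mol barrier, in free energy (low modes treated after Grimme, 1 atm and 298 K), above the separate molecules. Free energy in place of electronic energy lifts the barrier measured from the separate molecules by 14.6 kcal/mol.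

Now the zero. With two partners, do we count from the molecules apart, or from the pair that they form? For the same saddle point we also have a 27.6 kcal/mol barrier, in electronic energy, above the partners' complex. From the two partners' complex the electronic barrier is 6.7 kcal/mol higher than from the isolated molecules. In free energy the corresponding figure is a 29.5 kcal/mol barrier, in free energy, above the two partners' complex. The potential approximates ωB97M-V with def2-TZVPD.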